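Two bonds have to be made and one broken in `CC[C:4]#[CH:2].C[B:6](Cl)[Cl:1]>>CC/[C:4](=[CH:2]/[Cl:1])[B:6](C)Cl`: C4-B6 and C2-Cl1 form, and B6-Cl1 breaks. As drawn, from left to right, this step is a haloboration of an alkyne, boron and the halogen adding to one side over four centres.

Take the two molecules on the left in turn. In `[CH:2]#[C:4]CC` a triple bond joins C4 and C2; C4 carries the ethyl group and C2 carries the terminal hydrogen. In `C[B:6](Cl)[Cl:1]` the boron atom B6 has three bonds, to a methyl group and to two chlorines, and Cl1 is one of those chlorines. On the right stands `CC/[C:4](=[CH:2]/[Cl:1])[B:6](C)Cl`, with a double bond between C4 and C2. The ethyl group is still on C4 and the hydrogen is still on C2, but each carbon now has a new partner: B6 sits on C4 and Cl1 sits on C2. B6 again has three bonds, now to the methyl group, to the remaining chlorine and to C4. So Cl1 changes partner, from B6 to C2. Four atoms take part, C4, C2, B6 and Cl1, and everything else on the two molecules comes through unchanged as drawn.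

Unless the sentence names something else, read every energy as electronic energy at B3LYP-D3(BJ)/def2-SVP in the gas phase and every barrier as measured from the complex of the two partners. Bond orders are Wiberg bond orders in the IAO basis.

Watch those four atoms along the path: at 25% of the stretch of the path in which the bonds change, the electronic energy at B3LYP-D3(BJ)/def2-SVP in the gas phase is 17.7 kcal/mol above the complex of the two partners, with C4-B6 at 1.93 Å (bond order 0.38), C2-Cl1 at 2.62 Å (0.04), B6-Cl1 at 1.87 Å (0.92).

How high is the climb to the transition state? In the calculation this step faces a barrier that comes to 21.0 kcal/mol above the complex of the two partners, in electronic energy at B3LYP-D3(BJ)/def2-SVP in the gas phase. Beside it stands a barrier that comes to 22.7 kcal/mol above the complex of the two partners, in electronic energy at ωB97M-V/def2-TZVP//B3LYP-D3(BJ)/def2-SVP in the gas phase. The path runs in one stage.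

Where does the transition state lie? The transition state is reached at 39% of the stretch of the path in which the bonds change.

How far have the three bonds come at that point? Early or late is judged here by the bond orders: on average the three forming and breaking bonds have come 43% of their way at the transition state (early under 40%, late over 60%), which makes it central; the place on the way, in per cent of the stretch, is a second measure.

The two bonds at Cl1 are the next thing to ask about. Do C2-Cl1 and B6-Cl1 change together or one after the other? Along the path C2-Cl1 and B6-Cl1 change together.

At what point on the path does each of the three bonds reach the middle of its change? C4-B6 reaches half of its change at 32% of the stretch of the path in which the bonds change, C2-Cl1 reaches half of its change at 47% of that stretch, and B6-Cl1 reaches half of its change at 49% of that stretch.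

The same four atoms stand like this beyond the transition state: at 99% of the stretch of the path in which the bonds change, the electronic energy at B3LYP-D3(BJ)/def2-SVP in the gas phase is 6.5 kcal/mol below the complex of the two partners, with C4-B6 at 1.57 Å (bond order 0.94), C2-Cl1 at 1.78 Å (0.99), B6-Cl1 at 2.75 Å (0.10). At 99% of that stretch the path is not yet at its end: the energy there lies 3.0 kcal/mol above the minimum at the product end of the path. The calculation gives the step a -9.5 kcal/mol reaction energy between the minima at the two ends of the path, in electronic energy at B3LYP-D3(BJ)/def2-SVP in the gas phase.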